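`C/[CH:5]=[N+:3](/C)[O-:7].COC(=O)C[C:2](C)=[CH2:9]`

Five atoms form the ring in which the bonds change: C5, N3 and O7 of one molecule and C2 and C9 of the other, in `C/[CH:5]=[N+:3](/C)[O-:7].COC(=O)C[C:2](C)=[CH2:9]>>COC(=O)C[C@@:2]1(C)[C@@H:5](C)[N:3](C)[O:7][CH2:9]1`. The step drawn here, read from left to right, is a 1,3-dipolar cycloaddition of a nitrone to an alkene. C5 carries a hydrogen and a methyl group and is doubly bonded to N3, which carries a methyl group and the formal positive charge, while O7 carries the formal negative charge. C2 carries a methyl group and a methylene linked to the ester group, and C9 is the methylene end of the alkene. C5-C2 and O7-C9 are the new bonds that close the ring. C5-N3 drops to a single bond, and C2-C9 drops to a single bond. The transition state is endo, with the methyl group on C2 as the reference group.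

How high is the barrier at this saddle point? Which value belongs to which kind of energy? What becomes of it at other levels on the same geometries? To begin with one value, here the level is ωB97M-V/def2-TZVP//B3LYP-D3(BJ)/def2-SVP in the gas phase, energies are told in electronic energy and a barrier is measured from the separated molecules, save where something else is named. The saddle point has a barrier of 20.7 kcal/mol above the separated molecules, in electronic energy at ωB97M-V/def2-TZVP//B3LYP-D3(BJ)/def2-SVP in the gas phase.

The first step away from the bare electronic energy brings in the vibrational zero point, and the calculation arrives at a barrier of 22.5 kcal/mol above the separated molecules, in electronic energy with zero-point energy at ωB97M-V/def2-TZVP//B3LYP-D3(BJ)/def2-SVP in the gas phase. At B3LYP-D3(BJ)/def2-SVP in the gas phase, electronic energy with zero-point energy in place of electronic energy raises the barrier, counted from the separated molecules, by 1.8 kcal/mol. The next kind of energy gives a barrier of 21.7 kcal/mol above the separated molecules, in enthalpy at ωB97M-V/def2-TZVP//B3LYP-D3(BJ)/def2-SVP in the gas phase. At B3LYP-D3(BJ)/def2-SVP in the gas phase, enthalpy in place of electronic energy moves the barrier, counted from the separated molecules, by 1.0 kcal/mol: the two values count as about the same.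

The free energy of activation is the gap in Gibbs free energy between the saddle point and the starting molecules, at a stated temperature and standard state. This step has a barrier of 36.9 kcal/mol above the separated molecules, in free energy (harmonic, 1 atm) at ωB97M-V/def2-TZVP//B3LYP-D3(BJ)/def2-SVP in the gas phase. At B3LYP-D3(BJ)/def2-SVP in the gas phase, free energy (harmonic, 1 atm) in place of electronic energy raises the barrier, counted from the separated molecules, by 16.2 kcal/mol. The treatment of the low modes is the next choice, and it brings a barrier of 36.9 kcal/mol above the separated molecules, in free energy (low modes after Grimme, 1 atm) at ωB97M-V/def2-TZVP//B3LYP-D3(BJ)/def2-SVP in the gas phase. The standard state is the last choice, and it brings a barrier of 35.0 kcal/mol above the separated molecules, in free energy (harmonic, 1 M) at ωB97M-V/def2-TZVP//B3LYP-D3(BJ)/def2-SVP in the gas phase. Both choices in combination give a barrier of 35.0 kcal/mol above the separated molecules, in free energy (low modes after Grimme, 1 M) at ωB97M-V/def2-TZVP//B3LYP-D3(BJ)/def2-SVP in the gas phase.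

The geometries now stay fixed while the level of the single-point energy changes. Side by side, on the geometries optimised at B3LYP-D3(BJ)/def2-SVP, the saddle point's and those of the minima on both sides, the barrier in electronic energy above the separated molecules in the gas phase comes to 14.5 kcal/mol at B3LYP-D3(BJ)/def2-SVP, 14.4 kcal/mol at B3LYP-D3(BJ)/6-31G(d), 20.6 kcal/mol at ωB97X-D/6-311+G(d,p), 22.6 kcal/mol at ωB97X-D/def2-TZVP and 20.7 kcal/mol at ωB97M-V/def2-TZVP. Taking the geometry's own level as the reference, going from B3LYP-D3(BJ)/def2-SVP to B3LYP-D3(BJ)/6-31G(d)//B3LYP-D3(BJ)/def2-SVP, in electronic energy in the gas phase, moves the barrier, counted from the separated molecules, by 0.1 kcal/mol: the two values count as about the same. The second comparison runs the same way: going from B3LYP-D3(BJ)/def2-SVP to ωB97X-D/6-311+G(d,p)//B3LYP-D3(BJ)/def2-SVP, in electronic energy in the gas phase, raises the barrier, counted from the separated molecules, by 6.1 kcal/mol. In the third comparison, going from B3LYP-D3(BJ)/def2-SVP to ωB97X-D/def2-TZVP//B3LYP-D3(BJ)/def2-SVP, in electronic energy in the gas phase, raises the barrier, counted from the separated molecules, by 8.1 kcal/mol.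

What remains is where the step leads. The step has a -25.1 kcal/mol reaction energy between the minima at the two ends of the path, in electronic energy at ωB97M-V/def2-TZVP//B3LYP-D3(BJ)/def2-SVP in the gas phase. The same path has a -20.4 kcal/mol reaction energy between the minima at the two ends of the path, in electronic energy at B3LYP-D3(BJ)/def2-SVP in the gas phase.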